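In `C1C[C:8](=[O+:7][BH3-:4])CCO1>>C1C[CH:8]([O:7][BH2:4])CCO1`, H4-C8 has to be made and B4-H4 has to be broken.

The step drawn here, read from left to right, is a hydride shift from boron to carbon in the Lewis adduct of a borane and a carbonyl compound.

What is the molecule on the left? It is built on a six-membered ring of five carbons and one oxygen.

Which atoms outside that description take part? C8 is a carbonyl carbon and O7 its carbonyl oxygen, and B4 is bound to O7. B4 carries three hydrogens, H4 among them. The drawing puts a formal positive charge on O7 and a formal negative charge on B4.

What stands on the right? It is again a single molecule, now a ring ether that carries a boron group through an oxygen.

Where does the drawing place the atoms of the change on that side? H4 is a hydrogen of C8, and C8-O7 drops to a single bond. B4 holds two hydrogens, and O7 and B4 bear no formal charge.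

A reaction energy here is the product side's energy less the reactant side's, taken between the reactant and the product, each at its lowest located minimum; in this class one molecule becomes another; the geometries, the harmonic frequencies and the energies all come from one level, B3LYP-D3(BJ)/def2-SVP in the gas phase.

This step has an electronic reaction energy of -34.7 kcal/mol; with zero-point energy it stands at -32.1 kcal/mol: a correction of +2.6 kcal/mol.

Every vibration keeps some energy even at absolute zero, its zero-point energy; no molecule is gained or lost here, so the correction reflects stiffer or softer vibrations, not more or fewer of them.

Across all classes, over 14,077 computed steps in which one molecule becomes another (none larger than 26 non-hydrogen atoms), the corrections centre on a median of 0.0 kcal/mol, with four in five between -0.9 kcal/mol and +1.8 kcal/mol; a step of an unknown class can go by its electronic reaction energy alone, give or take 1.8 kcal/mol.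

Set apart as this class, 253 counted steps show a median correction of +2.6 kcal/mol, with +2.1 kcal/mol to +2.8 kcal/mol for four in five; the step told here stands inside that range.

To estimate the reaction energy with zero-point energy of a further step of this class, add 2.6 kcal/mol to its electronic reaction energy and allow 0.5 kcal/mol, as far as that range reaches from the median; what the margin covers is the correction's spread, not the error of a reaction energy.

Worked on this step, the rule by the count of molecules keeps -34.7 kcal/mol; computed: -32.1 kcal/mol; 2.6 kcal/mol apart, outside the count's margin of 1.8 kcal/mol.

The class's rule on this step: -34.7 kcal/mol plus 2.6 kcal/mol gives -32.1 kcal/mol, which is the computed value to the tenth; of the two the class's rule lands nearer.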